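`CC[C:6]([CH:9]=[CH2:7])=[CH2:1].C[C:2]#[C:5]C#N`

Let us put one change on the board: the group on C6 is ethyl in one reaction and fluoro in the other, and everything else stays as it is. Here is the ethyl member, `CC[C:6]([CH:9]=[CH2:7])=[CH2:1].C[C:2]#[C:5]C#N>>CC[C:6]1=[CH:9][CH2:7][C:5](C#N)=[C:2](C)[CH2:1]1`, and here is the fluoro member, `F[C:6]([CH:9]=[CH2:7])=[CH2:1].C[C:2]#[C:5]C#N>>C[C:2]1=[C:5](C#N)[CH2:7][CH:9]=[C:6](F)[CH2:1]1`. The partner, `CC#CC#N`, is the same in both.

We read the drawing together. Two bonds form, C7-C5 and C1-C2, and the product carries a six-membered ring. C9-C6 rises to a double bond, C7-C9 and C1-C6 drop to single bonds, and C2-C5 drops from a triple to a double bond.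

Where does the varied group sit? C6 takes no new partner of its own, but it is bonded directly to C1, one of the two carbons that gain a new bond. C7, the other such carbon, lies beyond C9.

That gives us our questions. What does swapping ethyl for fluoro do to the barrier? What happens at C1, right beside the swap, and what happens at the far end of the diene, around C7? Where does the step end in each case?

We need a convention before any energy: energies are given in electronic energy at ωB97M-V/def2-TZVP//B3LYP-D3(BJ)/def2-SVP in the gas phase and a barrier is counted from the separated molecules, unless something else is named. Turning to the barrier, going from the ethyl member to the fluoro member raises the barrier in electronic energy above the separated molecules at ωB97M-V/def2-TZVP//B3LYP-D3(BJ)/def2-SVP in the gas phase by 1.4 kcal/mol, from 22.4 kcal/mol to 23.8 kcal/mol. Beside that stands a second pair of numbers: the barrier in electronic energy above the separated molecules at B3LYP-D3(BJ)/def2-SVP in the gas phase for the fluoro member, 18.5 kcal/mol, is higher than that for the ethyl member, 16.5 kcal/mol.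

Now we look inside each saddle point, and for that we fix our terms: the bond orders are of Wiberg's kind, in the IAO basis and the charges are IAO charges, at B3LYP-D3(BJ)/def2-SVP. As for the position along the path, the transition state is early in both members.

How far have the new bonds come, and how evenly? Across C1-C2 and then C7-C5, the two members are about the same in the mean share of their change in bond order that the two forming bonds have made, the charge on C7, the charge on C5, the charge on C2 and the synchronicity, all at the transition state.

Now we move to the far side of the step and compare the two products with their starting molecules. Here the reaction energy in electronic energy between the separate, relaxed molecules of the two sides at ωB97M-V/def2-TZVP//B3LYP-D3(BJ)/def2-SVP in the gas phase for the fluoro member, -64.1 kcal/mol, is higher than that for the ethyl member, -65.5 kcal/mol.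

One atom remains on our board: C1, bonded to C6 and taking the new bond to C2. Looking at this atom, the charge on C1 at the transition state of the ethyl member, -0.27 e, is more positive than that at the transition state of the fluoro member, -0.31 e.

Does the charge on C1 go along with the barrier in this pair?

In this pair the lower barrier in electronic energy above the separated molecules at ωB97M-V/def2-TZVP//B3LYP-D3(BJ)/def2-SVP in the gas phase goes with the less negative charge on C1 at the transition state.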